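Look at the reactant first, `CCC(=O)/[CH:5]=[CH:6]/[CH2:1][O:3][C:2](C)=[CH2:9]`, and ask which groups sit on the reacting atoms. O3 is an ether oxygen. On one side it is bonded to the methylene carbon C1, on the other to C2, which carries a methyl group and a double bond to the terminal methylene C9. C1 is joined to C6, and C6 is doubly bonded to C5. Next to C5 stands a ketone carbonyl that bears an ethyl group. Now look at the product, `CCC(=O)[C@H:5]([CH2:9][C:2](C)=[O:3])[CH:6]=[CH2:1]`. What has to happen? C9-C5 forms and O3-C1 breaks. Around them the drawn double bonds shift: C2-O3 rises to a double bond, C1-C6 rises to a double bond, C9-C2 drops to a single bond and C6-C5 drops to a single bond. The reacting atoms make a ring of six atoms at the transition state, in a boat shape, with the ketone carbonyl next to C5 in the s-cis arrangement relative to the C6-C5 double bond.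

What would one expect from the structures alone? The forecaster reasoned that six atoms moving in one loop should give a single event with no intermediate. It reasoned that the ketone next to C5 should let C5 take up C9 readily (a mistaken premise, since the ketone makes C6, not C5, the electrophilic end of that double bond), and that the methyl group on C2 should help the developing carbonyl. The forecaster thought that the boat shape and the s-cis arrangement would add to the barrier again. On the sequence, the forecaster argued that the oxygen could carry negative charge in the transition state, and, mistakenly, that the ketone on the allyl side would reinforce that polarised character (as an acceptor, the ketone opposes the matching positive charge on the allyl unit). It expected the boat to place the two carbon ends less well for bonding, so that the breaking bond should go first. The forecaster judged that the energy released should be limited, so that the transition state should lie near the middle.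

Now walk along the computed path. Two conventions before any value: barriers are counted from the minimum at the reactant end of the path; unless something else is named they are given in electronic energy, in the gas phase, at B3LYP-D3(BJ)/def2-SVP, and bond orders are Wiberg bond orders in the IAO basis and charges are IAO charges. Keep your eye on the two bonds drawn as forming and breaking. On the way up, 27% into the stretch of the path in which the bonds change, the electronic energy at B3LYP-D3(BJ)/def2-SVP in the gas phase stands at 25.8 kcal/mol above the minimum at the reactant end of the path; C9-C5 is 2.57 Å long (bond order 0.13), O3-C1 is 1.78 Å long (0.61). Where is the top? In the calculation the transition state comes at 40% of the stretch of the path in which the bonds change. The height found there is a barrier of 28.2 kcal/mol in electronic energy above the minimum at the reactant end of the path at B3LYP-D3(BJ)/def2-SVP in the gas phase. On the same geometry, the second method yields a barrier of 34.9 kcal/mol in electronic energy above the minimum at the reactant end of the path at ωB97M-V/def2-TZVP//B3LYP-D3(BJ)/def2-SVP in the gas phase. As for the height, the blind forecast of 28.0 kcal/mol for the barrier in electronic energy above the minimum at the reactant end of the path at B3LYP-D3(BJ)/def2-SVP in the gas phase was 0.2 kcal/mol too low, which counts as a hit. The blind forecast that the transition state would be central holds: judged by how far the bond changes have come, the transition state is central.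

Beyond the top, look again at the same two distances and at the energy. On the product side, 74% into the stretch of the path in which the bonds change, the electronic energy at B3LYP-D3(BJ)/def2-SVP in the gas phase stands at 15.5 kcal/mol above the minimum at the reactant end of the path; C9-C5 is 2.02 Å long (bond order 0.68), O3-C1 is 2.32 Å long (0.08). Which of the two bonds moves when? You can locate each one: O3-C1 reaches half of its change at 35% of the stretch of the path in which the bonds change, and C9-C5 reaches half of its change at 58% of that stretch. Concerning the sequence, the blind forecast that O3-C1 would change before C9-C5 along the path holds: along the path O3-C1 changes before C9-C5. And for the number of stages, the forecast that the path would run in one stage holds: along the path the bonds change in one stage.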